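Let us put the reactant on the board, `[H]/N=C(/C[NH:8][CH:6](C)[CH3:9])[C:3]#[N:2]`, and beside it the two products, `C[CH:6]=[CH2:9]` and `[H]/N=C1/C[NH:8]/[C:3]1=[N:2]\[H]`. The forecaster thought at once of a fragmentation in which a hydrogen is handed over around a ring of reacting atoms. What has to happen can be read from the drawings. H9 leaves the methyl carbon C9, so C9-H9 breaks. The isopropyl group departs from the amine nitrogen, so C6-N8 breaks. N8 attaches to the cyano carbon, so N8-C3 forms. H9 arrives on the cyano nitrogen, so N2-H9 forms. The second product, as drawn, contains a ring of four atoms, with an imine group outside it on each of two neighbouring carbons.

Now the reasoning toward numbers. The forecaster argued that the bond from nitrogen to a saturated carbon would be costly to give up, and that the departing alkene would pay back only part of it. It reasoned that the cyano group should be a reluctant partner, and that bending it at C3 would cost energy. The forecaster expected the closing of the small ring to burden the saddle point as well as the product. It thought that conjugation with the neighbouring imine would give some relief, but that this relief would not be enough. On the whole the forecaster expected a barrier above what it thought ordinary for fragmentations of this kind. On the position of the saddle point, the forecaster reasoned that the costly product side should push it toward the product, while the hydrogen transfer would run ahead of the heavy atoms; it guessed a central saddle point. It pictured H9 roughly midway between C9 and N2, and it expected the N8-C3 contact to be still long there.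

We turn to the calculation, geometry first. The reacting atoms form a ring of six atoms at the transition state, and the path has a single stage. For the ring-closing contact, the optimised saddle point has N8-C3 measuring 1.55 Å at the transition state, against N8-C3 measuring 1.40 Å at the product end of the path. The blind forecast of 1.90 Å for N8-C3 at the transition state came out 0.35 Å too long. For the hydrogen on its way to nitrogen we find N2-H9 measuring 1.24 Å. On that distance, the forecast of 1.35 Å for N2-H9 came out 0.11 Å too long, which counts as a hit. The two bonds that are given up show C9-H9 measuring 1.51 Å and C6-N8 measuring 1.79 Å. The motion across the saddle point has a single imaginary frequency of 1299i cm-1; in it, C9-H9 makes up 55% of the stretching of the four forming and breaking bonds in the imaginary mode, and N2-H9 makes up 42% of the stretching of the four forming and breaking bonds in the imaginary mode.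

How far has each bond come? A word on terms: by bond order is meant the Wiberg bond order in the IAO basis, by charge the IAO charge, at B3LYP-D3(BJ)/def2-SVP. In these terms N8-C3 stands at 72% of its change in bond order at the transition state, and C6-N8 stands at 40% of its change in bond order. For the two bonds to hydrogen, C9-H9 stands at 62% of its change in bond order, and N2-H9 stands at 57% of its change in bond order. Over all four, the four forming and breaking bonds have made 58% of their change in bond order on average. Where does that place the saddle point along the path? The blind forecast that the transition state would be central holds: the saddle point is central.

What remains is the energy. For what comes now, the level is ωB97M-V/def2-TZVP//B3LYP-D3(BJ)/def2-SVP in the gas phase and the energies are given in electronic energy, unless something else is named; a barrier is counted from the minimum at the reactant end of the path. The two ends of the path are separated by a 27.7 kcal/mol reaction energy in electronic energy between the minima at the two ends of the path at ωB97M-V/def2-TZVP//B3LYP-D3(BJ)/def2-SVP in the gas phase. Two other functionals are on the board for the climb. One yields a barrier of 75.3 kcal/mol in electronic energy above the minimum at the reactant end of the path at B3LYP-D3(BJ)/def2-SVP in the gas phase. The other yields a barrier of 82.4 kcal/mol in electronic energy above the minimum at the reactant end of the path at M06-2X/def2-TZVP//B3LYP-D3(BJ)/def2-SVP in the gas phase. Our reference calculation has a barrier of 81.6 kcal/mol in electronic energy above the minimum at the reactant end of the path at ωB97M-V/def2-TZVP//B3LYP-D3(BJ)/def2-SVP in the gas phase. As to the height, the blind forecast of 52.0 kcal/mol for the barrier in electronic energy above the minimum at the reactant end of the path at ωB97M-V/def2-TZVP//B3LYP-D3(BJ)/def2-SVP in the gas phase came out 29.6 kcal/mol too low.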